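`COC(=O)[N-:4][N+:7](C)=[CH2:3].CN(C)[CH:2]=[CH2:8]`

N4 of `COC(=O)[N-:4][N+:7](C)=[CH2:3]` carries a methoxycarbonyl group and a formal negative charge; it is bonded to N7, which carries a methyl group, a formal positive charge and a double bond to the methylene carbon C3. In the alkene `CN(C)[CH:2]=[CH2:8]`, C2 carries a dimethylamino group and one hydrogen, and its double bond runs to the methylene carbon C8. The product as drawn is `COC(=O)[N:4]1[N:7](C)[CH2:3][C@@H:2](N(C)C)[CH2:8]1`. The step drawn here, read from left to right, is a 1,3-dipolar cycloaddition of an azomethine imine to an alkene. Two bonds form between the two molecules. C3-C2 forms between the methylene carbon on N7 and the carbon bearing the dimethylamino group. N4-C8 forms between the nitrogen bearing the methoxycarbonyl group and the methylene end of the alkene. These two new bonds close a five-membered ring of N4, N7, C3, C2 and C8. C3-N7 drops to a single bond, and C2-C8 drops to a single bond. The formal charges on N4 and N7 are gone on the product side. The ring carbon C2 has four different groups around it, and the product is drawn with one configuration there. Each reaction energy is taken between the separate, relaxed molecules of the two sides; one set of geometries, optimised at B3LYP-D3(BJ)/def2-SVP, serves both levels; electronic energies in the gas phase are used throughout. From M06-2X/def2-TZVP to ωB97M-V/def2-TZVP this step's reaction energy goes from -42.1 kcal/mol to -45.3 kcal/mol; the shift is -3.2 kcal/mol. Among the 238 steps counted for this class, the same change of level shifts the reaction energy by -2.9 kcal/mol in the median, by -3.4 kcal/mol to -2.3 kcal/mol in eight of ten; among those counted, this step lies inside that span. As to a further step of the class, take 2.9 kcal/mol off the value at M06-2X/def2-TZVP, and the result estimates its reaction energy at ωB97M-V/def2-TZVP, usually to within 0.6 kcal/mol, as far as that span reaches from the median; such a margin covers the move from one level to the other and says nothing of the error left at the second. On this step: -42.1 kcal/mol less 2.9 kcal/mol gives -45.0 kcal/mol; at ωB97M-V/def2-TZVP the calculation gives -45.3 kcal/mol, a gap of 0.3 kcal/mol, inside the margin.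

How often such an estimate holds was counted on some computed cases of the class; for further cases it may hold less often.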